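`C[C:8](=[CH2:1])[CH2:5][S:2][C:6]#[N:3]>>C[C:8]([CH2:1][N:3]=[C:6]=[S:2])=[CH2:5]`

`CC(C)(C)O[C:8](=[CH2:1])[CH2:5][S:2][C:6]#[N:3]>>CC(C)(C)O[C:8]([CH2:1][N:3]=[C:6]=[S:2])=[CH2:5]`

The two reactions drawn here belong to one class: read from left to right, each is a [3,3]-sigmatropic rearrangement of an allylic cyanate or thiocyanate to an isocyanate or isothiocyanate.

The single change between the two structures lies on C8: the methyl member bears a methyl group there, the tert-butoxy member a tert-butoxy group attached through its oxygen atom. The rest of the drawing is common to both. C8 carries a methylene carbon, C1, by a double bond and a second methylene carbon, C5, by a single bond; C5 is bonded to the sulfur atom S2, and S2 to a cyano group with carbon C6 and nitrogen N3. The reacting atoms run in a chain: C1, C8, C5, S2, C6, N3. For both members, N3-C1 forms and S2-C5 breaks. C8-C1 drops to a single bond and C5-C8 rises to a double bond. C6-S2 rises to a double bond and N3-C6 drops to a double bond. The changed group sits on C8, an atom of the chain that neither forms nor breaks a bond as drawn, and C8 stands next to C1 and to C5, the two carbons that do. Each product is an isothiocyanate with N3 on C1 and with C5 as the terminal methylene carbon of the alkene; C8 keeps the group of its member.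

Gaps of 1.0 kcal/mol or less are left uncalled; both kinds of energy are computed on one set of geometries, optimised at B3LYP-D3(BJ)/def2-SVP, with the harmonic frequencies from there; both members' barriers are counted from the reactant at its lowest located minimum; the level B3LYP-D3(BJ)/def2-SVP and the gas phase apply to every barrier here; a zero-point-corrected energy holds the electronic energy and the zero-point energy of the harmonic vibrations.

The methyl member's barrier stands at 19.3 kcal/mol and the tert-butoxy member's at 22.7 kcal/mol in electronic energy, a gap of 3.4 kcal/mol with the methyl member as the lower.

The methyl member comes to a barrier of 18.8 kcal/mol in the zero-point-corrected energy, the tert-butoxy member to one of 22.0 kcal/mol; the methyl member's is the lower by 3.2 kcal/mol.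

The barriers move by -0.5 kcal/mol for the methyl member and by -0.7 kcal/mol for the tert-butoxy member between electronic energy and the zero-point-corrected energy: the gap (the tert-butoxy member's barrier less the methyl member's) goes from +3.4 kcal/mol to +3.2 kcal/mol and so moves by 0.2 kcal/mol.

For the 206 pairs counted in this class, which 148 reactions make up, the median size of a barrier's move is 1.1 kcal/mol, that of a gap's move 0.2 kcal/mol; 0.3 kcal/mol or less is the move of eight gaps in ten; of the 141 pairs whose gap is called in electronic energy, the order in the zero-point-corrected energy is the same in 138, the reverse in none and too close to call in 3; the count takes in this pair too.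

As for a further pair of this class, the gap in electronic energy carries over to the zero-point-corrected energy as it is, within 0.3 kcal/mol in eight cases of ten; a barrier by itself moves by 1.1 kcal/mol in the median, at least twice as far as a gap (0.2 kcal/mol); these numbers leave aside how near the harmonic treatment comes to the truth.

The gap of this pair moves by 0.2 kcal/mol, which lies within the 0.3 kcal/mol that covers eight cases of ten; and the order stands: the lower barrier is the methyl member's in electronic energy and in the zero-point-corrected energy.

How often such an estimate holds was counted on some computed cases of the class; for further cases it may hold less often.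

On the same geometries the more reliable ωB97M-V/def2-TZVP gives electronic barriers of 27.4 kcal/mol for the methyl member and 30.9 kcal/mol for the tert-butoxy member.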